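Study notes, one step, read left to right. At the reactant end sits `CC(C)CC[C@:4]1([N:7](C)C)[N:1]=[N:9]1`. C4 is the carbon to look at. It belongs to a three-membered ring with N1 and N9, and those two nitrogens are drawn joined by a double bond. Outside the ring, C4 carries a branched chain of five carbons and the dimethylamino group, attached through N7. That makes four bonds at C4: to N1, to N9, to N7 and to the methylene end of the chain. N7 carries two methyl groups, and the other end of the chain forks into two methyl groups as well.

The whole step as drawn is `CC(C)CC[C@:4]1([N:7](C)C)[N:1]=[N:9]1>>CC(C)CC[C:4][N:7](C)C.[N:1]#[N:9]`. The step drawn here, read from left to right, is a loss of dinitrogen from a diazirine to a carbene. One molecule on the left, two on the right, and the same atoms on both sides. Two bonds break, C4-N1 and C4-N9, both ring bonds at the same carbon, so the ring is gone on the right. N1 and N9 leave as `[N:1]#[N:9]`, and N1-N9 rises to a triple bond. The other molecule, `CC(C)CC[C:4][N:7](C)C`, has C4 with two neighbours, the chain and N7.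

Conventions for my later self: barriers are counted from the minimum at the reactant end of the path; unless something else is named they are given in electronic energy, in the gas phase, at B3LYP-D3(BJ)/def2-SVP. Likewise, by bond order is meant the Wiberg bond order in the IAO basis, by charge the IAO charge.

Now along the path. Look at C4-N1 and C4-N9 in the ring. 1% into the stretch of the path in which the bonds change, the electronic energy at B3LYP-D3(BJ)/def2-SVP in the gas phase stands at 6.6 kcal/mol above the minimum at the reactant end of the path; C4-N1 is 1.64 Å long (bond order 0.81), C4-N9 is 1.49 Å long (0.94).

What does the top of the climb cost? The calculation gives a 17.2 kcal/mol barrier in electronic energy above the minimum at the reactant end of the path at B3LYP-D3(BJ)/def2-SVP in the gas phase. Right beside that stands a 19.7 kcal/mol barrier in electronic energy above the minimum at the reactant end of the path at ωB97M-V/def2-TZVP//B3LYP-D3(BJ)/def2-SVP in the gas phase.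

Where does the transition state lie? The transition state lies at 22% of the stretch of the path in which the bonds change. How long are C4-N1 and C4-N9 at that point? 22% into the stretch of the path in which the bonds change, the electronic energy at B3LYP-D3(BJ)/def2-SVP in the gas phase stands at 17.2 kcal/mol above the minimum at the reactant end of the path; C4-N1 is 1.98 Å long (bond order 0.53), C4-N9 is 1.67 Å long (0.74). How far have the two breaking bonds come there by bond order? The two breaking bonds have made 32% of their change in bond order at the transition state, on average: by that measure (under 40% early, over 60% late) it is early; where it lies on the way, in per cent of the stretch, is another measure. The path has a single stage.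

Back to C4-N1 and C4-N9 on the other side of the top. 74% into the stretch of the path in which the bonds change, the electronic energy at B3LYP-D3(BJ)/def2-SVP in the gas phase stands at 5.2 kcal/mol below the minimum at the reactant end of the path; C4-N1 is 2.64 Å long (bond order 0.09), C4-N9 is 2.37 Å long (0.11). The point at 74% of that stretch is not the path's end: its energy stands 11.8 kcal/mol above the minimum at the product end of the path. The step comes out with a reaction energy of -17.0 kcal/mol in electronic energy between the minima at the two ends of the path at B3LYP-D3(BJ)/def2-SVP in the gas phase.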